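Notes to self on one carbon monoxide extrusion: a blind forecast, then the calculation. The forecaster could see the drawn structures, the list of bonds that change, and the method and medium. It saw no number of the calculation.

The reaction as drawn is `[H]/N=C(\C)[C:2](=C)[C:9](=[O:1])[NH:7]O>>[O+:1]#[C-:9].[H]/N=C(\C)[C:2](=C)[NH:7]O`. In the reactant `[H]/N=C(\C)[C:2](=C)[C:9](=[O:1])[NH:7]O`, C9 is the carbonyl carbon. It carries O1, the hydroxylamino nitrogen N7 and the vinylic carbon C2, which also holds the methylene group and the imine carbon. On the product side stand carbon monoxide, `[O+:1]#[C-:9]`, and `[H]/N=C(\C)[C:2](=C)[NH:7]O`, where N7 sits directly on C2. So N7-C2 forms, C9-C2 breaks and N7-C9 breaks. The three reacting atoms C2, C9 and N7 make a three-membered ring at the saddle point.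

Now the forecast. The forecaster reasoned that this kind of shift of a nitrogen with loss of carbon monoxide should be costly, since a strong amide bond and a carbon-carbon bond next to the carbonyl both have to go. It mistakenly thought that the only repayment would come from the strength of the carbon-oxygen bond in carbon monoxide and from the conjugation of the new enamine, when the new nitrogen-carbon σ bond also repays part of the cost. The forecaster argued that the hydroxyl group on the nitrogen would make its lone pair less available for bridging. It reasoned that the unsaturated carbon should accept the migrating group somewhat more readily than a saturated one would. From this weighing the forecaster concluded what height the barrier should have. On geometry, the forecaster pictured a late transition state, and it expected the new nitrogen-carbon bond to be close to its final length. The bond from the carbonyl carbon to the vinylic carbon was expected to be strongly stretched.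

Next, what the calculation gives, geometry before energy. The three-membered ring at the saddle point has N7-C2 at 1.74 Å and C9-C2 at 1.89 Å and N7-C9 at 1.54 Å at the transition state. A note on terms: by bond order is meant the Wiberg bond order in the IAO basis, by charge the IAO charge, at B3LYP-D3(BJ)/def2-SVP on the data set's geometries. The calculation gives N7-C2 with a bond order of 0.61 at the transition state and C9-C2 with a bond order of 0.47. For the two bonds that break: the bond order of C9-C2 at the transition state, 0.47, is smaller than that of N7-C9, 0.88. The carbonyl itself shows up as C9-O1 with a bond order of 1.95 at the transition state. On how far each bond has come: N7-C2 has made 53% of its change in bond order, and C9-C2 has made 49% of its change in bond order. For the third bond, N7-C9 has made 28% of its change in bond order. Over all three, on average the three forming and breaking bonds stand at 43% of their change in bond order. The calculation also gives a synchronicity of 0.82 at the transition state.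

For the energies a convention is needed: barriers are counted from the reactant as the data set optimised it on its own; unless something else is named they are given in electronic energy, in the gas phase, at B3LYP-D3/TZVP. The RGD1 data set gives the energies, at B3LYP-D3/TZVP; ours, on the set's geometries, are the bond orders and charges, at B3LYP-D3(BJ)/def2-SVP; the set assigned the saddle point to this reaction with a trained classifier, and it reports no path followed from it at a DFT level. The calculation gives a barrier of 84.0 kcal/mol in electronic energy at B3LYP-D3/TZVP in the gas phase (above the reactant as the data set optimised it on its own). Between the two sides it gives a reaction energy in electronic energy at B3LYP-D3/TZVP in the gas phase (between the molecules of the two sides, each as the data set optimised it on its own) that comes to 14.7 kcal/mol. For the way back there is a reverse barrier in electronic energy at B3LYP-D3/TZVP in the gas phase (above the separate products, each as the data set optimised it on its own) that comes to 69.3 kcal/mol.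

Verdicts, item by item. On the forming bond: the blind forecast of 1.70 Å for N7-C2 at the transition state came out 0.04 Å too short, which counts as a hit. On the carbon-carbon bond that breaks: the forecast of 2.00 Å for C9-C2 came out 0.11 Å too long, which counts as a hit. On the position of the saddle point: the blind forecast that the transition state would be late does not hold: this is a central transition state. On the barrier: the blind forecast of 60.0 kcal/mol for the barrier in electronic energy at B3LYP-D3/TZVP in the gas phase (above the reactant as the data set optimised it on its own) came out 24.0 kcal/mol too low.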